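`[CH:6]#[N+:2][CH2-:5].COC[CH:3]=[CH2:9]`

Two bonds to make, C6-C9 and C5-C3, none to break outright: `[CH:6]#[N+:2][CH2-:5].COC[CH:3]=[CH2:9]>>COC[C@@H:3]1[CH2:5][N:2]=[CH:6][CH2:9]1`. The step drawn here, read from left to right, is a 1,3-dipolar cycloaddition of a nitrile ylide to an alkene. The ylide is a chain of three heavy atoms: C6 carries one hydrogen and is triple-bonded to N2, N2 has the formal positive charge, and C5 is a methylene end with the formal negative charge. The alkene has C9 as its unsubstituted methylene end, while C3 carries one hydrogen and a methoxymethyl group. C9-C3 drops to a single bond. The triple bond at C6 becomes a double bond to N2. The product is neutral as drawn, a five-membered ring of C3, C5, N2, C6 and C9. C3 is a stereocentre there, drawn with one configuration. No structure was relaxed in a solvent model: each such model acts on the gas-phase geometries as they are; the level is B3LYP-D3(BJ)/def2-SVP throughout, and the kind of energy is electronic; the zero of every barrier is the separated molecules. This step's barrier is 4.0 kcal/mol in the gas phase and 6.9 kcal/mol in a conductor-like polarizable continuum model of acetonitrile, and the shift is +2.9 kcal/mol. Across the 166 steps counted in this class, eight of ten shifts lie from +0.8 kcal/mol to +2.7 kcal/mol, around a median of +1.8 kcal/mol; this step belongs to those counted and lies above that span. Where a further step of this class comes in, its barrier in the gas phase plus 1.8 kcal/mol stands for the one in the conductor-like model of acetonitrile, plus or minus 1.0 kcal/mol, the span's greatest distance from the median; what the margin covers is the shift's spread among the counted steps, not a model's error; with 1.0 kcal/mol of margin on 1.8 kcal/mol, eight cases of ten share the sign of the shift, while its size runs from +0.8 kcal/mol to +2.7 kcal/mol. Taking this step as the case, 4.0 kcal/mol plus 1.8 kcal/mol is 5.8 kcal/mol; the calculation in the conductor-like model of acetonitrile gives 6.9 kcal/mol; the gap, 1.1 kcal/mol, lies outside the margin; with nothing added the gap would be 2.9 kcal/mol.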